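`FC(F)(F)/[CH:9]=[CH:2]/[CH:5]=[CH2:7].O=C1C=C(Br)C(=O)[CH:4]=[CH:3]1>>O=C1C=C(Br)C(=O)[C@H:4]2[C@@H:9](C(F)(F)F)[CH:2]=[CH:5][CH2:7][C@@H:3]12`

`C/[CH:9]=[CH:2]/[CH:5]=[CH2:7].O=C1C=C(Br)C(=O)[CH:4]=[CH:3]1>>C[C@@H:9]1[CH:2]=[CH:5][CH2:7][C@@H:3]2C(=O)C=C(Br)C(=O)[C@H:4]12`

As drawn, from left to right, either reaction is a Diels-Alder reaction.

The single change between the two structures is the group on C9: the trifluoromethyl member carries a trifluoromethyl group there, the methyl member a methyl group. The rest of the drawing is shared. Each diene is an open chain of four carbons in the sequence C7, C5, C2, C9, with double bonds between C7 and C5 and between C2 and C9, and C7 is an unsubstituted methylene end. The dienophile in both members is bromobenzoquinone, a six-membered ring with two carbonyl groups. C3 and C4 are the carbons of the ring double bond that carries only hydrogens, and the bromine stands on the other ring double bond.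

Two bonds form in each reaction: C7-C3 and C9-C4. No bond breaks outright. In the diene chain, C7-C5 drops to a single bond, C2-C9 drops to a single bond, and C5-C2 rises to a double bond. In the quinone ring, C3-C4 drops to a single bond. The changed group stands directly on a reacting atom: C9 is the chain end that takes up the new bond to C4.

Each product is bicyclic. A new six-membered ring of C3, C4, C9, C2, C5 and C7 shares the C3-C4 bond with the quinone ring, which keeps its two carbonyl groups and its bromine-bearing double bond. The new ring holds a double bond between C5 and C2, and its C9 bears the trifluoromethyl group in the trifluoromethyl member's product and the methyl group in the methyl member's product.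

For either member a barrier is the height above the separated molecules; the geometries come from B3LYP-D3(BJ)/def2-SVP for both kinds of energy, the harmonic frequencies from the same level; a gap is called only where it is larger than 1.0 kcal/mol; the level and the medium stay the same throughout: B3LYP-D3(BJ)/def2-SVP, in the gas phase; the free energies are for 298.15 K, each molecule taken as an ideal gas at 1 atm; at the saddle point the two molecules move as one: of two molecules' translation and rotation only one molecule's is left, and the free energy counts that loss where the electronic energy does not.

In electronic energy the calculation gives 7.8 kcal/mol for the trifluoromethyl member and 2.9 kcal/mol for the methyl member; between the two lies a gap of 4.9 kcal/mol, the methyl member being the lower.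

In free energy one finds a barrier of 23.8 kcal/mol for the trifluoromethyl member and of 18.4 kcal/mol for the methyl member: the methyl member has the lower one, by 5.4 kcal/mol.

Between electronic energy and free energy the two barriers move by +16.0 kcal/mol (the trifluoromethyl member) and +15.5 kcal/mol (the methyl member): the gap (the methyl member's barrier less the trifluoromethyl member's) goes from -4.9 kcal/mol to -5.4 kcal/mol and so moves by 0.5 kcal/mol.

Taking the counted pairs of the class together, 3,505 pairs of 3,749 reactions, by size, the median move is 15.0 kcal/mol for a barrier and 0.3 kcal/mol for a gap, and eight gaps of ten move by 0.7 kcal/mol or less; counted over the 2,051 pairs whose gap is called in electronic energy: the same order in free energy in 1,832, the other order in 1, too close to call in 218; this pair is among those counted.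

When a further pair of the class is taken up, the gap in free energy is estimated as the gap in electronic energy, plus or minus 0.7 kcal/mol in eight cases of ten; a barrier by itself moves by 15.0 kcal/mol in the median, at least twice as far as a gap (0.3 kcal/mol); how true the harmonic treatment is lies outside these numbers.

This pair's gap moves by 0.5 kcal/mol, within the 0.7 kcal/mol that eight of ten keep; the pair's order holds: the methyl member has the lower barrier in electronic energy and in free energy.

How often such an estimate holds was counted on some computed cases of the class; for further cases it may hold less often.

Outside that comparison, on the same geometries, the more reliable ωB97M-V/def2-TZVP gives electronic barriers of 15.4 kcal/mol for the trifluoromethyl member and 10.5 kcal/mol for the methyl member.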